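`C[C:2]([CH3:3])=[C:5](C)[C:8](c1cccc([N+](=O)[O-])c1)=[O:9]`

Two methyl groups sit on C2 of the ketone `C[C:2]([CH3:3])=[C:5](C)[C:8](=[O:9])c1cccc([N+](=O)[O-])c1`, and one of them is C3, with H3 among its hydrogens. C2 is doubly bonded to C5, which bears a further methyl group and the carbonyl carbon C8. C8 holds O9 and a phenyl ring with a nitro group meta to C8. The chain from H3 to O9 runs through C3, C2, C5 and C8.

The step as drawn is `C[C:2]([CH3:3])=[C:5](C)[C:8](c1cccc([N+](=O)[O-])c1)=[O:9]>>C[C:2](=[CH2:3])/[C:5](C)=[C:8](/c1cccc([N+](=O)[O-])c1)[OH:9]`. The step drawn here, read from left to right, is a [1,5] sigmatropic shift of hydrogen from a methyl group, cis to the carbonyl group, to the oxygen of an enone or enal, giving a dienol. In it H3-C3 breaks and H3-O9 forms. C3-C2 rises to a double bond, C2-C5 drops to a single bond, C5-C8 rises to a double bond and C8-O9 drops to a single bond.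

The saddle point of this step and the minima on both sides were optimised at B3LYP-D3(BJ)/def2-SVP, in the gas phase. Each of the two other levels is a single point on those structures. How high is the barrier at each of the three levels? By how much does the number differ from one level to another? Both questions concern this one saddle point and nothing beyond it.

What follows is electronic energy at B3LYP-D3(BJ)/def2-SVP in the gas phase, with each barrier counted from the reactant at its lowest located minimum, wherever nothing else is named. Take the shifts first. Going from B3LYP-D3(BJ)/def2-SVP to ωB97X-D/6-311+G(d,p)//B3LYP-D3(BJ)/def2-SVP, in electronic energy in the gas phase, raises the barrier, counted from the reactant at its lowest located minimum, by 4.1 kcal/mol. Going from B3LYP-D3(BJ)/def2-SVP to ωB97X-D/def2-TZVP//B3LYP-D3(BJ)/def2-SVP, in electronic energy in the gas phase, raises the barrier, counted from the reactant at its lowest located minimum, by 3.9 kcal/mol.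

Now the barriers themselves, in the same order. For the passage of H3 from C3 to O9, the calculation has a barrier that comes to 28.6 kcal/mol above the reactant at its lowest located minimum, in electronic energy at B3LYP-D3(BJ)/def2-SVP in the gas phase. The same saddle point carries a barrier that comes to 32.7 kcal/mol above the reactant at its lowest located minimum, in electronic energy at ωB97X-D/6-311+G(d,p)//B3LYP-D3(BJ)/def2-SVP in the gas phase. The last of the three entries is a barrier that comes to 32.5 kcal/mol above the reactant at its lowest located minimum, in electronic energy at ωB97X-D/def2-TZVP//B3LYP-D3(BJ)/def2-SVP in the gas phase.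

What separates the two ends of the step, the ketone `CC(C)=C(C)C(=O)c1cccc([N+](=O)[O-])c1` and the dienol `C=C(C)/C(C)=C(\O)c1cccc([N+](=O)[O-])c1`? The optimised minima give a reaction energy that comes to 11.8 kcal/mol between the reactant and the product, each at its lowest located minimum, in electronic energy at B3LYP-D3(BJ)/def2-SVP in the gas phase. The next entry is a reaction energy that comes to 12.0 kcal/mol between the reactant and the product, each at its lowest located minimum, in electronic energy at ωB97X-D/6-311+G(d,p)//B3LYP-D3(BJ)/def2-SVP in the gas phase. The series closes with a reaction energy that comes to 11.9 kcal/mol between the reactant and the product, each at its lowest located minimum, in electronic energy at ωB97X-D/def2-TZVP//B3LYP-D3(BJ)/def2-SVP in the gas phase.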